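`C[B:2](C)[C@@H:5]1[CH:8]=[CH:6][C:3](c2ccncc2)=[CH:4]1`

The bond to be made is B2-C8 and the bond to be broken is B2-C5 in the reaction `C[B:2](C)[C@@H:5]1[CH:8]=[CH:6][C:3](c2ccncc2)=[CH:4]1>>C[B:2](C)[C@H:8]1[CH:5]=[CH:4][C:3](c2ccncc2)=[CH:6]1`. The step drawn here, read from left to right, is a [1,5]-sigmatropic shift of a boryl group around a cyclopentadiene ring. The two sides of this step are mirror images of one molecule, which a drawing without stereo marks does not show: the step is degenerate. The reactant is a cyclopentadiene whose five ring atoms run C5, C8, C6, C3, C4 and back to C5. C5 is the one saturated ring carbon: it carries a hydrogen and the boron atom B2, and B2 carries two methyl groups, which gives boron three bonds. The ring double bonds are C8-C6 and C3-C4, linked by the single bond C6-C3. C8 is a ring neighbour of C5 and carries one hydrogen; C6 and C4 each carry one hydrogen as well. C3 carries a pyridine ring, joined through the carbon opposite the ring nitrogen. Between the two structures, C8-C6 drops to a single bond, C3-C4 drops to a single bond, and C5-C4 and C6-C3 each rise to a double bond. In the product C8 is the saturated ring carbon, bearing B2 and its hydrogen, and C5 is an alkene carbon bearing hydrogen alone. Electronic energies in the gas phase, barriers from the reactant at its lowest located minimum; both levels on geometries from B3LYP-D3(BJ)/def2-SVP. +1.0 kcal/mol: by so much this step's barrier moves from M06-2X/def2-TZVP, 2.8 kcal/mol, to ωB97M-V/def2-TZVP, 3.8 kcal/mol. The median move among 92 steps of its class computed alike is +0.9 kcal/mol; between +0.1 kcal/mol and +1.4 kcal/mol fall eight of ten moves: this step lies inside that span. On a next step computed alike the M06-2X/def2-TZVP barrier and the class's median together estimate the barrier that ωB97M-V/def2-TZVP would give, allowance 0.8 kcal/mol: no fewer than eight of ten counted steps lay within the allowance. This step's own barriers, 2.8 kcal/mol at M06-2X/def2-TZVP and 3.8 kcal/mol at ωB97M-V/def2-TZVP, differ by 1.0 kcal/mol; the median puts the sum at 3.7 kcal/mol, a distance of 0.1 kcal/mol: within the allowance. This step does not belong to the 92 steps counted.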